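Which bonds change in this step? `[Au+:4]<-1(<-[CH:1]#[C:3]1C[NH:2][C:5](CC[C@H](C1=C(C(C(=C(C)C1=[O:7])C)=O)C)c1ccccc1)=[O:8])<-[P:6](C)(C)C>>[Au:4](/[CH:1]=[C:3]1/[O:8][C:5](CC[C@H](C2C(C(=C(C(C=2C)=O)C)C)=[O:7])c2ccccc2)=[NH+:2]C1)<-[P:6](C)(C)C`. By the drawing, C3-O8 forms, and Au4-C3 breaks. The step is the attack of an amide oxygen on an alkyne bound to gold. What sits on the metal? In the starting complex Au4 holds trimethylphosphine. This is a single step of the cycle, from a complex taken as formed. An arrow marks a ligand atom that lends electrons to the metal, and neighbouring carbons with arrows are held side-on as one unit. Read the drawing along the chain and you find that Au4 holds C1 and C3 of the alkyne, that C1 ends that alkyne, and that C3 carries a methylene carbon. That methylene carbon sits on the amide nitrogen, which also carries H2 and C5, and C5 carries O8. A chain from C5 leads to a carbon that holds a phenyl group and a quinone ring, and O7 belongs to that ring. Behind both energies and geometries stands a neural network potential, OrbMol v2. The complex is a cation with one charge, treated without a counterion.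

The forecaster was given the structures, the type of step, the method and a remark on the start, but no number. The forecaster took the cationic gold with its phosphine for a strongly electrophilic fragment, little softened by so small a donor, and pictured it already slipped toward C1, leaving C3 partly positive. The forecaster judged O8 the best internal nucleophile and reasoned that its attack at C3 closed a ring, at the price of a suitable amide conformation and moderate ring strain. Gold, the forecaster reasoned, then slid fully onto C1 to become a vinyl sigma bond. With a well-activated alkyne and an electron-rich oxygen, the saddle seemed early and the climb modest, and the quinone and phenyl groups were treated as spectators, though a contact with the quinone at the start might have added a little. The forecaster reasoned that the end traded an alkyne pi bond for a carbon-oxygen sigma bond and a strong gold-vinyl bond, with the charge spread over the oxygen, carbon and nitrogen of the new ring, and judged that clearly downhill. At the saddle the forecaster pictured C3-O8 still long and Au4-C3 stretched as the metal slipped toward C1.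

Now, what did the calculation find? OrbMol v2 approximates ωB97M-V/def2-TZVPD; a small network taught at this level on similar steps corrected its electronic energies. Zero-point energy is left out of the electronic energies. The zero is the first minimum, with gas-phase electronic energy. The step demands a climb of 11.9 kcal/mol to the saddle point. The path started from one starting conformer. The guess of 9.0 kcal/mol for the barrier turned out 2.9 kcal/mol too low. And the end of the step? Counted from the start, the final form is 9.0 kcal/mol lower. The guess of -15.0 kcal/mol for the end minus the start lay 6.0 kcal/mol too low.

What happens to gold on C1? Au4-C1 is 2.26 Å in the first minimum, 2.13 Å at the saddle point and 2.06 Å in the second minimum. The angle Au4-C1-C3 goes from 78° through 101° in the transition structure to 126°. The angle P6-Au4-C1 is 174° in the transition structure and 178° in the second minimum. And the alkyne and the amide? C1-C3 stands at 1.24 Å in the transition state, against 1.22 Å in the first minimum and 1.31 Å in the second minimum. O8-C5 is 1.23 Å in the first minimum, 1.23 Å in the transition state and 1.30 Å in the second minimum. What of the contact with the quinone? The distance H2···O7 keeps the value 1.8 Å from start to end. Finally, take the bonds you began with. How far has O8 come? C3-O8 is 2.25 Å at the transition state and 1.46 Å in the second minimum. For C3-O8 at the transition state the guess was 2.05 Å, 0.20 Å too short. And how far has gold left C3? Au4-C3 reads 2.67 Å at the saddle point, against 2.33 Å in the first minimum and 3.03 Å in the second minimum. The guess of 2.65 Å for Au4-C3 at the saddle lay 0.02 Å too short.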